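On the page stands `CC(=O)O[C:7]1=[C:6](C)[CH2:9][O:3][C:1](=O)[CH2:2]1>>CC(=O)O[C:7]([C:6](C)=[CH2:9])=[CH2:2].O=[C:1]=[O:3]`. The forecaster's first thought was that the ring would fall apart in a single event, giving a conjugated diene and carbon dioxide. The step drawn here, read from left to right, is a retro-hetero-Diels-Alder loss of carbon dioxide from a 3,6-dihydro-2-pyranone to a diene.

The ring as drawn has six atoms: C7, C6, C9, O3, C1 and C2. C7 bears the acetoxy group, C6 bears a methyl group, and C1 bears the carbonyl oxygen. Two bonds break, C2-C1 and C9-O3. C2-C7 and C6-C9 rise to double bonds, O3-C1 rises to a double bond, and C7-C6 drops to a single bond.

The forecaster reasoned that the barrier would have to pay for two bonds breaking in concert. It expected the acetoxy group to ease that cost somewhat, since that group should release electrons. The two breaking bonds were not expected to stretch alike. The forecaster judged the allylic carbon-oxygen bond to be the weaker and the more polarizable of the two. It reasoned that cleavage at C9 should give an allyl-type fragment stabilised by the acetoxy-bearing alkene. The carbon-carbon bond to the carboxyl carbon was thought to trail. The forecaster judged the energy change of the whole step to be mildly favourable. It concluded that the transition state should sit roughly midway between the two ends.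

The geometry comes up for comparison now, one breaking bond at a time. The computed path has C2-C1 at 1.52 Å at the reactant end of the path and C2-C1 at 1.73 Å at the transition state. The forecast of 2.25 Å for C2-C1 is 0.52 Å longer than the calculated value. For the carbon-oxygen bond, the same path has C9-O3 at 1.43 Å at the reactant end of the path and C9-O3 at 2.21 Å at the transition state. The forecast of 2.05 Å for C9-O3 is 0.16 Å shorter than the calculated value.

The optimised structure has a single imaginary frequency of 460i cm-1. The motion along that mode divides between the two bonds: C2-C1 makes up 47% of the stretching of the two breaking bonds in the imaginary mode, and C9-O3 makes up 53% of the stretching of the two breaking bonds in the imaginary mode.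

How high is the climb to this structure? What follows is electronic energy at ωB97M-V/def2-TZVP on geometries from B3LYP-D3(BJ)/def2-SVP in the gas phase wherever nothing else is named, with each barrier counted from the reactant at its lowest located minimum. For this step, the barrier in electronic energy above the reactant at its lowest located minimum in the gas phase, always with the saddle point and the minima on both sides as optimised at B3LYP-D3(BJ)/def2-SVP, comes to 39.4 kcal/mol at B3LYP-D3(BJ)/def2-SVP, 39.0 kcal/mol at B3LYP/6-31G(d), 44.9 kcal/mol at M06-2X/6-311+G(d,p), 42.0 kcal/mol at PBE0-D3(BJ)/def2-TZVP and 44.5 kcal/mol at ωB97M-V/def2-TZVP. The blind forecast of 39.0 kcal/mol for the barrier in electronic energy above the reactant at its lowest located minimum at ωB97M-V/def2-TZVP//B3LYP-D3(BJ)/def2-SVP in the gas phase lies 5.5 kcal/mol under the calculated value.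

Going from the gas phase to a conductor-like polarizable continuum model of acetonitrile at B3LYP-D3(BJ)/def2-SVP, in electronic energy, lowers the barrier, counted from the reactant at its lowest located minimum, by 3.4 kcal/mol. Going from the gas phase to a conductor-like polarizable continuum model of toluene at B3LYP-D3(BJ)/def2-SVP, in electronic energy, lowers the barrier, counted from the reactant at its lowest located minimum, by 1.7 kcal/mol. The energy balance of the whole step comes to a reaction energy of 2.9 kcal/mol in electronic energy between the separate, relaxed molecules of the two sides at ωB97M-V/def2-TZVP//B3LYP-D3(BJ)/def2-SVP in the gas phase.

How far has each bond come at the top of the climb? The bond orders are of Wiberg's kind, in the IAO basis and the charges are IAO charges, at B3LYP-D3(BJ)/def2-SVP. The two breaking bonds appear as C2-C1 with a bond order of 0.66 at the transition state and C9-O3 with a bond order of 0.27. The bonds heading for double-bond character appear as C2-C7 with a bond order of 1.23, C6-C9 with a bond order of 1.51 and O3-C1 with a bond order of 1.50. Inside the forming diene stands C7-C6 with a bond order of 1.31. Along the path the bonds change in one stage. Measured against the full change of each bond, C2-C1 has made 31% of its change in bond order at the transition state, and C9-O3 has made 72% of its change in bond order. At the transition state, C2-C1 is less advanced than C9-O3. The calculation assigns a synchronicity of 0.61 at the transition state. The two breaking bonds have made 52% of their change in bond order on average at the transition state. The blind forecast that the transition state would be central holds: the transition state is central.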